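The question: for the step `C=C[N:4]=[N+:1]=[N-:3].CO/[CH:8]=[CH:5]/C>>C=C[N:4]1[N:1]=[N:3][C@@H:8](OC)[C@@H:5]1C`, how high is the barrier, how long are the two new bonds at the transition state, and how far along the path does that transition state lie?

The forecaster reasoned that the methoxy group on C8 would push the alkene's highest occupied orbital density onto C5 and make C5 the nucleophilic end of the alkene.

As drawn, from left to right, this step is a 1,3-dipolar cycloaddition of an azide to an alkene.

Partner A is `C=C[N:4]=[N+:1]=[N-:3]`, which bears N1, N3 and N4, and partner B is `C/[CH:5]=[CH:8]/OC`, which bears C5 and C8. C8 bears the methoxy group and C5 bears the methyl group. N4 bears the vinyl group, N3 is the terminal nitrogen and N1 stands between them. Two bonds form, N4-C5 and N3-C8, and the drawn product holds a five-membered ring of N4, N1, N3, C8 and C5. As drawn, C5-C8 and N4-N1 each drop to a single bond.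

The forecaster judged that the vinyl group would draw charge away from N4, and so mistook N4 for the electrophilic end, which in an azide is the terminal nitrogen, N3. It reasoned from that premise that the main orbital interaction would join C5 to N4. The forecaster expected N4-C5 to be clearly the shorter bond at the transition state and N3-C8 to trail as the longer one. For the barrier, the forecaster reasoned that the linear azide must bend and the alkene must pyramidalise before the bonds could profit from overlap. It thought that the electron-rich alkene would ease this cost. The forecaster assumed that part of the conjugation between vinyl group and azide would be sacrificed in the bending. It concluded that the transition state should be central since both bonds would still be beyond their final lengths in an already distorted geometry.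

Now to the calculation. Along the computed route from the partners to the ring, the path has a single stage. The optimised saddle point has an N4-C5 distance of 2.15 Å at the transition state. The forecast of 2.10 Å for N4-C5 came out 0.05 Å too short, which counts as a hit. The other new bond appears with an N3-C8 distance of 2.19 Å. The forecast of 2.35 Å for N3-C8 came out 0.16 Å too long.

How far have the bonds come at this point? The bond orders are of Wiberg's kind, in the IAO basis and the charges are IAO charges, at B3LYP-D3(BJ)/def2-SVP. The two new bonds stand at a bond order of 0.31 for N4-C5 at the transition state and a bond order of 0.33 for N3-C8. The bonds present from the start show a bond order of 1.37 for N4-N1, a bond order of 1.46 for C5-C8 and a bond order of 2.07 for N1-N3. The two forming bonds have made 34% of their change in bond order on average. The blind forecast that the transition state would be central does not hold: the saddle point is early.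

What does it cost to reach this structure? What follows is electronic energy at ωB97M-V/def2-TZVP on geometries from B3LYP-D3(BJ)/def2-SVP in the gas phase, with each barrier counted from the separated molecules, wherever nothing else is named. Bending the two molecules is the first item: the electronic distortion energy of partner B at B3LYP-D3(BJ)/def2-SVP in the gas phase, 10.1 kcal/mol, is smaller than that of partner A, 23.6 kcal/mol. Against this stands an electronic interaction energy of -17.2 kcal/mol between the two distorted partners at the transition state at B3LYP-D3(BJ)/def2-SVP in the gas phase. The frontier orbitals come next, with the HOMO of partner B at -5.8 eV at B3LYP-D3(BJ)/def2-SVP and the LUMO of partner A at -1.1 eV at B3LYP-D3(BJ)/def2-SVP. The gap from the HOMO of partner A to the LUMO of partner B at B3LYP-D3(BJ)/def2-SVP, 7.5 eV, is larger than the gap from the HOMO of partner B to the LUMO of partner A at B3LYP-D3(BJ)/def2-SVP, 4.7 eV. In the saddle point itself, partner B has given up 0.16 e of charge at the transition state, and partner A has taken up 0.16 e of charge at the transition state.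

The surrounding medium is the next question. Going from the gas phase to the SMD (solvation model based on density) continuum model of toluene at B3LYP-D3(BJ)/def2-SVP, in electronic energy, lowers the barrier, counted from the separated molecules, by 1.1 kcal/mol. Going from the gas phase to a conductor-like polarizable continuum model of acetonitrile at B3LYP-D3(BJ)/def2-SVP, in electronic energy, moves the barrier, counted from the separated molecules, by 0.6 kcal/mol: the two values count as about the same.

The step as a whole carries a -33.2 kcal/mol reaction energy between the separate, relaxed molecules of the two sides, in electronic energy at ωB97M-V/def2-TZVP//B3LYP-D3(BJ)/def2-SVP in the gas phase. Last comes the height of the climb. The barrier in electronic energy above the separated molecules in the gas phase, always with the saddle point and the minima on both sides as optimised at B3LYP-D3(BJ)/def2-SVP, comes to 16.6 kcal/mol at B3LYP-D3(BJ)/def2-SVP, 22.7 kcal/mol at M06-2X/6-311+G(d,p), 22.4 kcal/mol at ωB97X-D/6-311+G(d,p), 25.4 kcal/mol at ωB97X-D/def2-TZVP and 23.7 kcal/mol at ωB97M-V/def2-TZVP. The blind forecast of 19.0 kcal/mol for the barrier in electronic energy above the separated molecules at ωB97M-V/def2-TZVP//B3LYP-D3(BJ)/def2-SVP in the gas phase came out 4.7 kcal/mol too low.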